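`C=[CH:8][N:3](C)/[N:2]=[CH:5]\C`

Look first at what sits on the two nitrogens as drawn. N3 has three neighbours: a methyl carbon, N2, and C8, the inner carbon of a vinyl group. N2 has two neighbours: N3, and C5 through a double bond. C5 bears a methyl group and one hydrogen. Here is the whole step, with labels on the reacting atoms: `C=[CH:8][N:3](C)/[N:2]=[CH:5]\C>>C=[CH:8]/[N+:2](=[CH:5]/C)[N-:3]C`. What is called its class here: steps of two public data sets, computed anew, whose bonds form, break and change in order between the same elements and in the same pattern as this one's.

What is the reactant, then? It is an open chain built around a nitrogen-nitrogen single bond, with the vinyl and methyl groups on one nitrogen and the carbon-nitrogen double bond on the other. Neither side of the reaction holds a ring.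

Which bonds change? Follow C8 across the arrow. On the left it is bonded to N3, and on the right to N2, so the vinyl group has passed from one nitrogen to its neighbour. N3-C8 breaks and C8-N2 forms in the same step: one bond breaks and one forms. The vinyl double bond is drawn the same on both sides, and so are the two methyl groups on their atoms. C5-N2 is drawn as a double bond on both sides.

What is new in the product? The new bond C8-N2 gives N2 three neighbours and a formal positive charge, and N3, now bonded to its methyl carbon and N2 alone, bears a formal negative charge. Across the double bond to C5, you find C8 drawn on the side opposite the methyl group of C5, and N3 on the same side as that methyl group.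

Gas phase, electronic energies, barriers from the minimum at the reactant end of the path; the geometries come from B3LYP-D3(BJ)/def2-SVP. This step's barrier is 70.8 kcal/mol at B3LYP/def2-SVP and 72.3 kcal/mol at B3LYP-D3(BJ)/def2-SVP: it moves by +1.5 kcal/mol. Of its class 59 steps are computed alike: for them that move has a median of +0.3 kcal/mol, and eight of ten lie between -0.6 kcal/mol and +0.7 kcal/mol: this step lies over the upper end of that span. Between B3LYP/def2-SVP and B3LYP-D3(BJ)/def2-SVP the class's median move is small, +0.3 kcal/mol: on a next step of this class computed alike it is the allowance that counts: 0.9 kcal/mol around the barrier at B3LYP/def2-SVP with the median added, as in eight of ten or more of these steps. This step's own sum, 71.1 kcal/mol, misses its barrier at B3LYP-D3(BJ)/def2-SVP by 1.2 kcal/mol: more than the allowance; without the median added the miss is 1.5 kcal/mol; this step is itself among the 59 steps counted.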